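What happens, atom by atom, when this sulfur compound splits into two molecules?

A good place to start is with the groups at the reacting atoms, in the reaction as drawn: `C[S@@:9](=[O:8])[S:3][CH:7](c1cccnc1)c1cccnc1>>C[S:9][OH:8].c1cncc([C:7](c2cccnc2)=[S:3])c1`.

The step drawn here, read from left to right, is a syn elimination of a thiosulfinate over five centres, giving a thiocarbonyl compound and a sulfenic acid.

On the left stands one molecule, the thiosulfinate `C[S@@:9](=[O:8])[S:3][CH:7](c1cccnc1)c1cccnc1`. Its S9 carries a methyl group, a double bond to O8 and a single bond to S3, and it is drawn as a stereocentre. S3 has two neighbours, S9 and C7. C7 holds H7 and two pyridine rings, each joined to it through the ring carbon next but one to the nitrogen. H7 and O8 share no bond on this side: they are the two ends of the chain O8, S9, S3, C7, H7.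

On the right stand two molecules. One is the sulfenic acid `C[S:9][OH:8]`, with a methyl group on S9 and with O8 between S9 and H7. The other is the thiocarbonyl compound `[S:3]=[C:7](c1cccnc1)c1cccnc1`, in which C7 bears the two pyridine rings and a double bond to S3.

The new bond is H7-O8: H7 passes from C7 to O8. H7-C7 breaks. S3-S9 breaks as well, and that parts the two product molecules. C7-S3 rises to a double bond. S9-O8 drops to a single bond. On the product side, C7 has three neighbours, S3 has one, and S9 and O8 have two each.

The energies are electronic, in the gas phase; a reaction energy is the difference between the separate, relaxed molecules of the two sides; the two levels differ in how the energy is computed, not in the structures: the geometries are those of B3LYP-D3(BJ)/def2-SVP.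

For this step the calculation gives a reaction energy of 12.2 kcal/mol at M06-2X/def2-TZVP and of 15.1 kcal/mol at ωB97M-V/def2-TZVP; that is a shift of +2.9 kcal/mol.

In this class, with 96 steps counted, the median shift is +1.5 kcal/mol, with eight of ten between +0.9 kcal/mol and +2.0 kcal/mol; this step, not one of those counted, lies over that span.

On a further step of the class, its reaction energy at M06-2X/def2-TZVP plus 1.5 kcal/mol stands for the one at ωB97M-V/def2-TZVP, allowing 0.6 kcal/mol (how far that span reaches from its median); what the margin covers is the shift's spread among the counted steps, not the error of either level.

For this step the rule yields 12.2 kcal/mol plus 1.5 kcal/mol, that is 13.7 kcal/mol, against 15.1 kcal/mol at ωB97M-V/def2-TZVP; the two values lie 1.4 kcal/mol apart, outside the margin; the rule aside, 2.9 kcal/mol separates the value at M06-2X/def2-TZVP from the value at ωB97M-V/def2-TZVP.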